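`Brc1ccc(C2([S@H+:7][SiH2-:9])CC2)cc1`

S7 carries three groups as drawn: the hydrogen H7, the silicon Si9 with two hydrogens of its own, and a carbon of a three-membered ring that also bears a para-bromophenyl group. S7 has the formal positive charge and Si9 the formal negative charge, on adjacent atoms. The reaction as drawn is `Brc1ccc(C2([S@H+:7][SiH2-:9])CC2)cc1>>Brc1ccc(C2([S:7][SiH3:9])CC2)cc1`. The step drawn here, read from left to right, is a shift of a hydrogen from sulfur to silicon in the Lewis adduct of a silylene with a single thiol molecule, the second half of the insertion into the S-H bond, computed in the gas phase. Si9-H7 forms and S7-H7 breaks. The sulfur stays attached to the silicon and to the ring carbon, and the product carries no formal charges. The saddle point of the shift and the minima on both sides were optimised at B3LYP-D3(BJ)/def2-SVP, and each further level is a single point on those geometries. How high is the barrier for moving H7 across to Si9? What does each of the other levels do to that number? Unless the sentence names something else, read every energy as electronic energy at B3LYP-D3(BJ)/def2-SVP in the gas phase and every barrier as measured from the reactant at its lowest located minimum.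

The comparison opens with the basis set of the geometry's own level. Going from B3LYP-D3(BJ)/def2-SVP to B3LYP/def2-SVP//B3LYP-D3(BJ)/def2-SVP, in electronic energy in the gas phase, moves the barrier, counted from the reactant at its lowest located minimum, by 0.9 kcal/mol: the two values count as about the same. A second functional on that basis set comes next. Going from B3LYP-D3(BJ)/def2-SVP to PBE0-D3(BJ)/def2-SVP//B3LYP-D3(BJ)/def2-SVP, in electronic energy in the gas phase, moves the barrier, counted from the reactant at its lowest located minimum, by 0.0 kcal/mol: the two values count as about the same. That second functional then meets another basis set. Going from B3LYP-D3(BJ)/def2-SVP to PBE0-D3(BJ)/def2-TZVP//B3LYP-D3(BJ)/def2-SVP, in electronic energy in the gas phase, raises the barrier, counted from the reactant at its lowest located minimum, by 1.3 kcal/mol. Two single points remain, each with a functional and a basis set of its own. Going from B3LYP-D3(BJ)/def2-SVP to M06-2X/6-31G(d)//B3LYP-D3(BJ)/def2-SVP, in electronic energy in the gas phase, raises the barrier, counted from the reactant at its lowest located minimum, by 4.0 kcal/mol. Going from B3LYP-D3(BJ)/def2-SVP to ωB97X-D/def2-TZVP//B3LYP-D3(BJ)/def2-SVP, in electronic energy in the gas phase, raises the barrier, counted from the reactant at its lowest located minimum, by 3.0 kcal/mol.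

Now the barriers themselves, in the same sequence. The geometry's own level yields a barrier that comes to 15.2 kcal/mol above the reactant at its lowest located minimum, in electronic energy at B3LYP-D3(BJ)/def2-SVP in the gas phase. The first single point gives a barrier that comes to 14.3 kcal/mol above the reactant at its lowest located minimum, in electronic energy at B3LYP/def2-SVP//B3LYP-D3(BJ)/def2-SVP in the gas phase. The second functional on the same basis set gives a barrier that comes to 15.2 kcal/mol above the reactant at its lowest located minimum, in electronic energy at PBE0-D3(BJ)/def2-SVP//B3LYP-D3(BJ)/def2-SVP in the gas phase. With the other basis set, that functional yields a barrier that comes to 16.5 kcal/mol above the reactant at its lowest located minimum, in electronic energy at PBE0-D3(BJ)/def2-TZVP//B3LYP-D3(BJ)/def2-SVP in the gas phase. The fourth single point gives a barrier that comes to 19.2 kcal/mol above the reactant at its lowest located minimum, in electronic energy at M06-2X/6-31G(d)//B3LYP-D3(BJ)/def2-SVP in the gas phase. The fifth single point gives a barrier that comes to 18.2 kcal/mol above the reactant at its lowest located minimum, in electronic energy at ωB97X-D/def2-TZVP//B3LYP-D3(BJ)/def2-SVP in the gas phase.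

What does the finished shift come to, from `[SiH2-][SH+]C1(c2ccc(Br)cc2)CC1` to `[SiH3]SC1(c2ccc(Br)cc2)CC1`? The geometry's own level yields a reaction energy of -44.4 kcal/mol between the reactant and the product, each at its lowest located minimum, in electronic energy at B3LYP-D3(BJ)/def2-SVP in the gas phase. The first single point gives a reaction energy of -45.3 kcal/mol between the reactant and the product, each at its lowest located minimum, in electronic energy at B3LYP/def2-SVP//B3LYP-D3(BJ)/def2-SVP in the gas phase. The second gives a reaction energy of -45.1 kcal/mol between the reactant and the product, each at its lowest located minimum, in electronic energy at PBE0-D3(BJ)/def2-SVP//B3LYP-D3(BJ)/def2-SVP in the gas phase. The third gives a reaction energy of -44.8 kcal/mol between the reactant and the product, each at its lowest located minimum, in electronic energy at PBE0-D3(BJ)/def2-TZVP//B3LYP-D3(BJ)/def2-SVP in the gas phase. The fourth gives a reaction energy of -47.3 kcal/mol between the reactant and the product, each at its lowest located minimum, in electronic energy at M06-2X/6-31G(d)//B3LYP-D3(BJ)/def2-SVP in the gas phase. The fifth gives a reaction energy of -47.5 kcal/mol between the reactant and the product, each at its lowest located minimum, in electronic energy at ωB97X-D/def2-TZVP//B3LYP-D3(BJ)/def2-SVP in the gas phase.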